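Student: Which bonds have to be made and broken to get from the left side to the right side of `COC(=O)[N-:3][N+:1](C)=[CH2:2].C/[CH:7]=[CH:5]/C=O>>COC(=O)[N:3]1[N:1](C)[CH2:2][C@@H:7](C)[C@@H:5]1C=O`?

Tutor: Two bonds form, C2-C7 and N3-C5, and the double bonds C2-N1 and C7-C5 each drop to a single bond. The step drawn here, read from left to right, is a 1,3-dipolar cycloaddition of an azomethine imine to an alkene. Take the left side one molecule at a time. The dipole is neutral overall but carries separated formal charges: N1 has the positive charge and a methyl group, and N3 has the negative charge and a methoxycarbonyl group. C2 is the methylene end of the dipole. The alkene is crotonaldehyde, drawn with its double bond trans, and C7 bears a methyl group while C5 bears a formyl group. The new bonds therefore join the methylene end to the methyl-bearing carbon, and the negatively charged nitrogen to the formyl-bearing carbon. The atoms of C2-N1 and of C7-C5 stay joined, so nothing comes fully apart in this step. The right side is one neutral molecule with a ring of five atoms, N3, N1, C2, C7 and C5, and the formal charges on N1 and N3 are gone. C7 and C5 are both drawn as stereocentres in the product.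

The class is one in which two molecules become one; geometries, harmonic frequencies and energies are all computed at B3LYP-D3(BJ)/def2-SVP in the gas phase; each reaction energy is the difference between the separate, relaxed molecules of the two sides: what the product side has, less what the reactant side has; each species counts as an ideal gas at 1 atm, 298.15 K. The electronic reaction energy of this step, -45.3 kcal/mol, becomes -27.6 kcal/mol in free energy: the correction amounts to +17.7 kcal/mol. The entropy term alone comes to +14.1 kcal/mol: the product is one molecule where two moved and turned freely, and that motion is now vibration; zero-point energy and thermal enthalpy make up the other +3.6 kcal/mol of the correction. Taking every class together, over 22,021 computed steps in which two molecules become one, none larger than 28 non-hydrogen atoms, the correction has a median of +18.1 kcal/mol, and four in five lie between +16.1 kcal/mol and +19.7 kcal/mol; for a step whose class is not counted, that gives: electronic reaction energy plus 18.1 kcal/mol, margin 2.0 kcal/mol. That count is mostly of cycloadditions, though, and a whole class of any kind can lie outside its margin, often at about 15 kcal/mol. Narrowed to this class (238 counted steps) the median correction is +18.7 kcal/mol and four in five fall between +17.7 kcal/mol and +19.7 kcal/mol; this step lies at the lower end of that range. For a further step of the class: add 18.7 kcal/mol to its electronic reaction energy to obtain the one in free energy; margin 1.0 kcal/mol, that range's farthest reach from its median; the margins told here describe the correction's spread, not the reaction energy's accuracy. The coarser rule, worked on this step, gives -27.2 kcal/mol where the calculation has -27.6 kcal/mol: 0.4 kcal/mol apart, inside the coarser rule's margin of 2.0 kcal/mol. By the class's median, -45.3 kcal/mol plus 18.7 kcal/mol, the estimate for this step is -26.6 kcal/mol: a gap of 1.0 kcal/mol to the computed -27.6 kcal/mol, inside the class's margin of 1.0 kcal/mol; of the two the rule by the count of molecules lands nearer.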